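A: In `C[C:8](=O)[O:3][N-:2][C:1](=[O:6])[C:5](C)(C)C1OCCO1>>C[C:8](=O)[O-:3].C[C:5](C)(C1OCCO1)[N:2]=[C:1]=[O:6]` C5-N2 forms, and C5-C1 and N2-O3 break.

B: What stands on those atoms?

A: C5 carries two methyl groups and a ring carbon bearing two oxygens. C1 is a carbonyl carbon, double-bonded to O6. N2 holds the formal negative charge and is joined to C1 and O3, and O3 is tied to the acetyl carbon C8. On the right-hand side, C5 sits on N2, and C1-N2 rises to a double bond. O3 leaves with C8 as the acetate ion, which now holds the negative charge. The step drawn here, read from left to right, is a Lossen rearrangement of an O-acyl hydroxamate anion to an isocyanate and a carboxylate ion.

B: Does C5 travel from C1 to N2 as O3 departs, or does one event end before the next begins?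

A: The path runs in one stage. The reactant has a C5-C1 distance of 1.56 Å at the reactant end of the path and an N2-O3 distance of 1.46 Å. The saddle point has lengths of 2.18 Å for C5-N2 and 1.86 Å for C5-C1 and 2.11 Å for N2-O3 at the transition state.

B: How far has each bond come at that point?

A: Bond orders are Wiberg bond orders in the IAO basis and charges are IAO charges, at B3LYP-D3(BJ)/ma-def2-SVP (with p functions on hydrogen). C5-N2 has made 25% of its change in bond order at the transition state, C5-C1 has made 48% of its change in bond order, and N2-O3 has made 69% of its change in bond order. The three forming and breaking bonds have made 47% of their change in bond order on average, and the transition state is central.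

B: Which of the three bonds trails along the path?

A: Along the path C5-N2 lags behind N2-O3, and along the path C5-N2 lags behind C5-C1.

B: What has become of the atoms around C1 by then, and of the acetyl end?

A: The saddle point shows a C1-N2 bond order of 1.79 at the transition state and a C1-O6 bond order of 1.60. On the acetyl end it shows a C8-O3 bond order of 1.38.

B: Which atoms take up the charge as O3 departs?

A: O3 carries -0.28 e on O3 at the reactant end of the path and -0.57 e on O3 at the transition state. N2 carries -0.40 e on N2 at the reactant end of the path and -0.30 e on N2 at the transition state.

B: How high is the climb to that saddle point?

A: Unless something else is named, an energy here is an electronic energy at M06-2X/def2-TZVP on geometries from B3LYP-D3(BJ)/ma-def2-SVP (with p functions on hydrogen) in a conductor-like polarizable continuum model of water and a barrier is counted from the reactant at its lowest located minimum; the geometries were optimised in that medium too. The step requires a barrier of 34.5 kcal/mol above the reactant at its lowest located minimum, in electronic energy at M06-2X/def2-TZVP//B3LYP-D3(BJ)/ma-def2-SVP (with p functions on hydrogen) in a conductor-like polarizable continuum model of water.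

B: And where does the step end?

A: It ends at a reaction energy of -32.2 kcal/mol between the separate, relaxed molecules of the two sides, in electronic energy at M06-2X/def2-TZVP//B3LYP-D3(BJ)/ma-def2-SVP (with p functions on hydrogen) in a conductor-like polarizable continuum model of water.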